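`C[SiH:1](C)[CH2:8][C:6](CC#N)=[O:4]`

Start with what sits where. Si1 carries one hydrogen and two methyl groups, and it is bonded to the methylene carbon C8. C8 is joined to the carbonyl carbon C6, which carries O4 through a double bond. On its other side C6 bears a cyanomethyl group, a methylene with the cyano group on it. Drawn out, the step is `C[SiH:1](C)[CH2:8][C:6](CC#N)=[O:4]>>C[SiH:1](C)[O:4][C:6](CC#N)=[CH2:8]`. The step drawn here, read from left to right, is a 1,3-shift of a silyl group from carbon to oxygen. Si1-O4 forms and Si1-C8 breaks. C6-O4 drops to a single bond and C8-C6 rises to a double bond, so the carbon-oxygen double bond on the left gives way to a carbon-carbon double bond on the right.

From these structures the forecaster reasoned that Si1 would have to be bonded in part to C8 and O4 at once. The forecaster thought that silicon would put up with this arrangement better than carbon would. It reasoned that the lone pair on O4 should start bonding to Si1 before Si1-C8 had stretched much, so the change in Si1-O4 should run ahead of the change in Si1-C8. The forecaster expected the stretching of Si1-C8 to keep the transition state near the middle of the path. The forecaster reasoned that the strength of the silicon-carbon bond would set the height of the barrier. It expected a single transition state in one continuous stage and no separate intermediate.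

Now along the path. For the energies, energies are given in electronic energy at B3LYP-D3(BJ)/def2-SVP in the gas phase, unless something else is named, and a barrier is counted from the minimum at the reactant end of the path. Bond orders are Wiberg bond orders in the IAO basis. On the way up, watch Si1 between O4 and C8: at 23% of the stretch of the path in which the bonds change the electronic energy at B3LYP-D3(BJ)/def2-SVP in the gas phase is 22.1 kcal/mol above the minimum at the reactant end of the path, with Si1-O4 at 2.28 Å (bond order 0.14), Si1-C8 at 2.02 Å (0.72). Where does the transition state lie? The transition state lies at 55% of the stretch of the path in which the bonds change. The blind forecast that the transition state would be central holds: judged by how far the bond changes have come at the transition state, 53% on average (under 40% early, over 60% late), the transition state is central; the per cent of the stretch says where it lies on the way, which is another measure.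

How high does it stand? The calculation gives a 31.2 kcal/mol barrier in electronic energy above the minimum at the reactant end of the path at ωB97M-V/def2-TZVP//B3LYP-D3(BJ)/def2-SVP in the gas phase. Next to that stands a 34.5 kcal/mol barrier in electronic energy above the minimum at the reactant end of the path at B3LYP-D3(BJ)/def2-SVP in the gas phase. The blind forecast of 28.0 kcal/mol for the barrier in electronic energy above the minimum at the reactant end of the path at B3LYP-D3(BJ)/def2-SVP in the gas phase came out 6.5 kcal/mol too low.

For the two bonds at Si1, Si1-O4 reaches half of its change at 54% of the stretch of the path in which the bonds change, and Si1-C8 reaches half of its change at 51% of that stretch. On the sequence, the blind forecast that Si1-O4 would change before Si1-C8 along the path stays open: the calculation does not settle it. The forecast that the path would run in one stage holds: along the path the bonds change in one stage.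

On the far side of the top, the bonds to look at are Si1-O4 and Si1-C8: at 77% of the stretch of the path in which the bonds change the electronic energy at B3LYP-D3(BJ)/def2-SVP in the gas phase is 27.0 kcal/mol above the minimum at the reactant end of the path, with Si1-O4 at 1.88 Å (bond order 0.58), Si1-C8 at 2.51 Å (0.13). The point at 77% of that stretch is not the path's end: its energy stands 36.5 kcal/mol above the minimum at the product end of the path. The step has a -9.5 kcal/mol reaction energy in electronic energy between the minima at the two ends of the path at B3LYP-D3(BJ)/def2-SVP in the gas phase.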